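The first thought on seeing the structures goes to what must join what: `CC(=O)[N-:5][N+:3](C)=[CH2:7].FC[C:9]#[CH:2]>>CC(=O)[N:5]1[N:3](C)[CH2:7][CH:2]=[C:9]1CF`. The step drawn here, read from left to right, is a 1,3-dipolar cycloaddition of an azomethine imine to an alkyne. In the drawing, partner A is `[CH2:7]=[N+:3](C)[N-:5]C(C)=O`, which bears N3, N5 and C7, and partner B is `[CH:2]#[C:9]CF`, which bears C2 and C9. C7 must join C2 and N5 must join C9, so a five-membered ring closes through N3. In the product C7-N3 drops to a single bond and the triple bond C2-C9 becomes a double bond. The acetyl group stays on N5, the methyl group stays on N3, and the fluoromethyl group stays on C9.

The forecaster pictured C7 as the positive end of partner A and N5 as its negative end. It reasoned that the acetyl group would spread the negative charge onto its oxygen and would dampen the nucleophilicity of N5. The forecaster argued that the two ends differed so much in character that the new bonds should grow unevenly. It expected C7-C2 to be the shorter forming bond because C2 was the terminal carbon. It expected N5-C9 to be the longer one because the acetyl group would deactivate N5 and the fluoromethyl group would burden C9. The forecaster reasoned that partner A would have to bend its dipole and that the conjugation of the acetyl group would be disrupted in the product. These costs were expected to fix the barrier above the complex of the two partners. The forecaster pictured both bonds as still open and the triple bond as only partly rehybridized; it concluded that the transition state should be central.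

In the calculation, the path has a single stage, and its saddle point has a single imaginary frequency of 368i cm-1. The optimised structure there has C7-C2 measuring 2.12 Å at the transition state. The forecast of 2.20 Å for C7-C2 was 0.08 Å too long, which counts as a hit. At the nitrogen end of the new ring, the same structure has N5-C9 measuring 2.48 Å. The forecast of 2.42 Å for N5-C9 was 0.06 Å too short, which counts as a hit. As a yardstick, the closed ring has C7-C2 measuring 1.51 Å at the product end of the path and N5-C9 measuring 1.42 Å.

How far have the bonds come at the saddle point? The bond orders are of Wiberg's kind, in the IAO basis and the charges are IAO charges, at B3LYP-D3(BJ)/def2-SVP. The two new bonds show a bond order of 0.36 for C7-C2 at the transition state and a bond order of 0.19 for N5-C9. The two multiple bonds of the partners show a bond order of 1.39 for C7-N3 and a bond order of 2.52 for C2-C9. C7-C2 stands at 35% of its change in bond order, and N5-C9 stands at 17% of its change in bond order. On average the two forming bonds stand at 26% of their change in bond order. The blind forecast that the transition state would be central does not hold: the transition state is early. Read from the motion at the saddle point, of the stretching of the two forming bonds in the imaginary mode, C7-C2 makes up 80%.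

Energies come next. The setting, unless another is named: free energy (harmonic, 1 atm), ωB97M-V/def2-TZVP//B3LYP-D3(BJ)/def2-SVP, the gas phase, with a barrier measured from the complex of the two partners. The cost of bending the partners into their shapes at the saddle point is the place to begin: the electronic distortion energy of partner A at B3LYP-D3(BJ)/def2-SVP in the gas phase, 12.4 kcal/mol, is larger than that of partner B, 9.1 kcal/mol. Against this cost stands an electronic interaction energy of -17.4 kcal/mol between the two distorted partners at the transition state at B3LYP-D3(BJ)/def2-SVP in the gas phase. For the step from end to end, the calculation has a reaction energy of -45.7 kcal/mol at ωB97M-V/def2-TZVP//B3LYP-D3(BJ)/def2-SVP in the gas phase, in free energy (harmonic, 1 atm), between the minima at the two ends of the path. One measure of the climb is a barrier of 4.2 kcal/mol at B3LYP-D3(BJ)/def2-SVP in the gas phase, in electronic energy, above the separated molecules. The second measure of the climb is a barrier of 17.7 kcal/mol at ωB97M-V/def2-TZVP//B3LYP-D3(BJ)/def2-SVP in the gas phase, in free energy (harmonic, 1 atm), above the complex of the two partners. The blind forecast of 19.0 kcal/mol for the barrier in free energy (harmonic, 1 atm) above the complex of the two partners at ωB97M-V/def2-TZVP//B3LYP-D3(BJ)/def2-SVP in the gas phase was 1.3 kcal/mol too high, which counts as a hit.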